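I begin with what the forecaster could see. It saw the structures, the bonds that change, the level and the medium. It saw no number of the calculation, and I start from the same place. The drawing is this: `c1coc([C@H:4]2[C@H:3]3[CH:5]=[CH:10][C@H:11]([CH:2]=[CH:9]3)[CH2:1]2)c1>>[cH:10]1[cH:5][cH:3][cH:9][cH:2][cH:11]1.c1coc([CH:4]=[CH2:1])c1`.

I read the cage. C3 and C11 are the bridgeheads. Between them run C5 and C10, then C9 and C2, then C4 and C1. C5 and C10 share a double bond. So do C2 and C9. C4 carries the furan ring. C1 is a bare methylene. Two bonds break: C3-C4 and C11-C1. C3, C5, C10, C11, C2 and C9 stay behind as the benzene ring. C1 and C4 leave as the alkene on the furan ring.

The step drawn here, read from left to right, is a retro-Diels-Alder loss of an alkene from a bicyclooctadiene to an arene.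

Now I follow the forecaster, one question at a time. Height comes up to begin with. The forecaster reasoned that the new benzene ring would pull the barrier down. It thought that breaking two carbon-carbon single bonds at once would still ask a price. Next, the lengths. The forecaster reasoned that the furan ring would delocalize the character developing at C4 as C3-C4 lengthened. It thought that C1 would get no such help. It expected C3-C4 to be the longer bond at the saddle point and C11-C1 the shorter one. Then the look of the saddle point. The forecaster reasoned that the benzene ring would be only partly realised there and that both bonds would be stretched by then. It concluded that the transition state would lie in the middle of the path.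

I leave those thoughts there and go to the calculation. It locates the saddle point with a single imaginary frequency of 543i cm-1. I take C3-C4. The path opens with a C3-C4 distance of 1.59 Å at the reactant end of the path. Then comes a C3-C4 distance of 2.31 Å at the transition state. The forecast of 2.35 Å for C3-C4 was 0.04 Å too long, which counts as a hit. Then I take C11-C1. The path opens with a C11-C1 distance of 1.57 Å at the reactant end of the path. Then comes a C11-C1 distance of 1.91 Å at the transition state. The forecast of 2.15 Å for C11-C1 was 0.24 Å too long. I stay with the saddle point and look at its motion. Of the stretching of the two breaking bonds in the imaginary mode, C11-C1 makes up 67%.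

Lengths alone leave a question. How far has each bond come? By bond order is meant the Wiberg bond order in the IAO basis, by charge the IAO charge, at B3LYP-D3(BJ)/def2-SVP. The bond order of C3-C4 at the transition state, 0.35, is smaller than that of C11-C1, 0.58. Between the departing carbons I read a C1-C4 bond order of 1.32 at the transition state. The ring carries a C3-C5 bond order of 1.24 and a C5-C10 bond order of 1.67. C3-C4 has covered 62% of the way to its product bond order, and C11-C1 has covered 39% of the way to its product bond order. The step carries a synchronicity of 0.77 at the transition state. Along the path the bonds change in one stage. The two breaking bonds have made 50% of their change in bond order on average at the transition state. The blind forecast that the transition state would be central holds: the saddle point is central.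

One question remains, and I have kept it for the end. How high is the pass? Barriers are counted from the minimum at the reactant end of the path; unless something else is named they are given in free energy (low modes after Grimme, 1 M), in the gas phase, at ωB97M-V/def2-TZVP//B3LYP-D3(BJ)/def2-SVP. I note the two ends of the path before the climb, with a reaction energy of -13.6 kcal/mol in free energy (low modes after Grimme, 1 M) between the minima at the two ends of the path at ωB97M-V/def2-TZVP//B3LYP-D3(BJ)/def2-SVP in the gas phase. Now the climb itself. In the calculation, keeping the structures of the saddle point and of the minima on both sides as B3LYP-D3(BJ)/def2-SVP gave them, the barrier in free energy (low modes after Grimme, 1 M) above the minimum at the reactant end of the path in the gas phase is 19.9 kcal/mol at B3LYP-D3(BJ)/def2-SVP, 26.9 kcal/mol at M06-2X/6-31G(d), 26.0 kcal/mol at PBE0-D3(BJ)/def2-SVP, 29.8 kcal/mol at ωB97X-D/def2-SVP and 28.8 kcal/mol at ωB97M-V/def2-TZVP. The blind forecast of 32.0 kcal/mol for the barrier in free energy (low modes after Grimme, 1 M) above the minimum at the reactant end of the path at ωB97M-V/def2-TZVP//B3LYP-D3(BJ)/def2-SVP in the gas phase was 3.2 kcal/mol too high.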